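Trace the reaction `C[C:3]#[N+:6][CH2-:9].C[C:1]#[C:7]c1cccc(Cl)c1>>C[C:3]1=[N:6][CH2:9][C:1](C)=[C:7]1c1cccc(Cl)c1` from the reactant end of its path to the product end, and state how high its barrier stands and where its transition state lies.

The reactant end holds two molecules. In the left one, `[CH2-:9][N+:6]#[C:3]C`, the atoms C3, N6 and C9 form a chain: C3 carries a methyl group and is triply bonded to N6, and N6 is joined to the methylene end C9. N6 bears the formal positive charge and C9 the formal negative charge. The right one, `C[C:1]#[C:7]c1cccc(Cl)c1`, has the triple bond C7-C1: C1 carries a methyl group, and C7 carries a phenyl ring with chlorine in the meta position.

As drawn, from left to right, this step is a 1,3-dipolar cycloaddition of a nitrile ylide to an alkyne.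

The product `C[C:3]1=[N:6][CH2:9][C:1](C)=[C:7]1c1cccc(Cl)c1` holds a five-membered ring. Its ring atoms are C3, N6, C9, C1 and C7. Two bonds form, C3-C7 and C9-C1, and each joins one end of the chain to one end of the alkyne: the methylene carbon C9 goes to the methyl-bearing C1, and C3 goes to the aryl-bearing C7. C7-C1 is drawn triple on the left and double on the right. In the ring, C3 is doubly bonded to N6, and the formal charges on N6 and C9 are gone.

The path runs in one stage. What follows is electronic energy at B3LYP-D3(BJ)/def2-SVP in the gas phase wherever nothing else is named, with each barrier counted from the complex of the two partners. The charges are IAO charges and the bond orders are of Wiberg's kind, in the IAO basis.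

The atoms to look at are C3 with C7 and C9 with C1: at 2% of the stretch of the path in which the bonds change the electronic energy at B3LYP-D3(BJ)/def2-SVP in the gas phase is 9.7 kcal/mol above the complex of the two partners, with C3-C7 at 2.70 Å (bond order 0.05), C9-C1 at 2.84 Å (0.07).

Where does the transition state lie? The transition state lies at 28% of the stretch of the path in which the bonds change.

How high is the barrier? The climb comes out as a 12.8 kcal/mol barrier in electronic energy above the complex of the two partners at B3LYP-D3(BJ)/def2-SVP in the gas phase. Beside it stands a 13.6 kcal/mol barrier in electronic energy above the complex of the two partners at ωB97M-V/def2-TZVP//B3LYP-D3(BJ)/def2-SVP in the gas phase.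

And how far have the bond changes come at that point? Judged by how far the bond changes have come at the transition state, 18% on average (under 40% early, over 60% late), the transition state is early; the per cent of the stretch says where it lies on the way, which is another measure.

Back at C3-C7 and C9-C1, at 74% of the stretch of the path in which the bonds change the electronic energy at B3LYP-D3(BJ)/def2-SVP in the gas phase is 26.7 kcal/mol below the complex of the two partners, with C3-C7 at 1.99 Å (bond order 0.71), C9-C1 at 1.78 Å (0.86). At 74% of that stretch the path is not yet at its end: the energy there lies 56.4 kcal/mol above the minimum at the product end of the path. The calculation gives a reaction energy in electronic energy between the minima at the two ends of the path at B3LYP-D3(BJ)/def2-SVP in the gas phase that comes to -83.1 kcal/mol. With the geometries unchanged, a better level, ωB97M-V/def2-TZVP, gives this step a reaction energy of -90.2 kcal/mol.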